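Start with what you can read off the drawing: the groups on and next to the reacting atoms. Here is the step: `c1coc([C@H:6]([O:4][CH:5]=[CH2:8])[CH:7]=[CH2:9])n1>>c1coc(/[CH:6]=[CH:7]/[CH2:9][CH2:8][CH:5]=[O:4])n1`. As drawn, from left to right, this step is a Claisen-type [3,3]-sigmatropic rearrangement of an allyl vinyl or allyl aryl ether, sulfide or amine.

What do you have on the left? C6 is a stereocentre, and it carries four different things: a hydrogen, the oxygen O4, the vinyl carbon C7, and an oxazole ring, joined through the ring carbon that lies between the ring oxygen and the ring nitrogen. That five-membered ring takes no part in the bond changes, yet it sits directly on C6. O4 links C6 to a second vinyl group, made of C5 and C8, so the molecule is an ether with a vinyl arm on the oxygen and an allyl arm running C6, C7, C9. The alkene ends C8 and C9 are bare methylene carbons, and C5 and C7 each carry one hydrogen.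

Which bonds change? Take the chain O4, C5, C8 on one side and C6, C7, C9 on the other. C8-C9 forms, joining the two methylene ends. O4-C6 breaks. C5-O4 rises to a double bond, and C8-C5 drops to a single bond. On the other arm, C6-C7 rises to a double bond, and C7-C9 drops to a single bond. At the saddle point the six reacting atoms form a ring, a chair.

What is new on the right? C5 now bears the oxygen as an aldehyde group, C8 and C9 are two linked methylene groups, and C6 is an alkene carbon bearing its hydrogen and the oxazole ring, with its double bond to C7 drawn trans.

Geometries from B3LYP-D3(BJ)/def2-SVP; on them electronic energies in the gas phase, barriers from the reactant at its lowest located minimum. 23.5 kcal/mol at B3LYP/def2-SVP, 22.2 kcal/mol at B3LYP-D3(BJ)/def2-SVP: this step's barrier moves by -1.3 kcal/mol between the two. Among the 2,091 steps of its class computed alike the median move is -3.3 kcal/mol; between -5.2 kcal/mol and -1.6 kcal/mol lie eight of ten: this step lies over the upper end of that span. The barrier at B3LYP/def2-SVP with the class's median added came within 1.9 kcal/mol of the barrier at B3LYP-D3(BJ)/def2-SVP in eight of ten or more of these steps: allow for as much on a next step of the class. Tried on this step: 20.2 kcal/mol expected, 22.2 kcal/mol found at B3LYP-D3(BJ)/def2-SVP: off by 2.0 kcal/mol, outside the allowance.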